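Start with what sits on the reacting atoms in `[CH:7]#[N+:9][CH2-:4].C[C:3]#[C:2]c1cccc(Cl)c1>>C[C:3]1=[C:2](c2cccc(Cl)c2)[CH2:4][N:9]=[CH:7]1`. C4 is a methylene carbon with the formal minus charge, bonded to N9, which holds the formal plus charge. C7 is the other end of the dipole, a methine carbon triple-bonded to N9. On the alkyne, C3 carries a methyl group and C2 carries a meta-chlorophenyl ring. Two bonds form, C7-C3 and C4-C2, so the methylene end lands on the carbon with the ring and the methine end lands on the carbon with the methyl group. The product is drawn with one five-membered ring that holds one nitrogen.

As drawn, from left to right, this step is a 1,3-dipolar cycloaddition of a nitrile ylide to an alkyne.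

The forecaster reasoned that this dipole ranked among the most reactive of its kind. It thought the dipole was already close to linear and needed little bending, but that link is mistaken, since the dipole must bend away from linear to reach both alkyne carbons. The forecaster judged the internal alkyne less polarized than a terminal one. The forecaster expected the methyl and aryl groups to raise the barrier somewhat above that of the parent dipole with acetylene. For the far end of the path, the forecaster expected a negative reaction energy. The forecaster reasoned that two new carbon-carbon sigma bonds would replace two pi bonds and that the ylide would give up its charge separation. It thought the conjugation lost at the alkyne would temper this slightly.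

To put figures on the step, unless the sentence names something else, read every energy as electronic energy at ωB97M-V/def2-TZVP on geometries from B3LYP-D3(BJ)/def2-SVP in the gas phase and every barrier as measured from the separated molecules. The calculation gives a 10.1 kcal/mol barrier above the separated molecules, in electronic energy at ωB97M-V/def2-TZVP//B3LYP-D3(BJ)/def2-SVP in the gas phase. The blind forecast of 10.0 kcal/mol for the barrier in electronic energy above the separated molecules at ωB97M-V/def2-TZVP//B3LYP-D3(BJ)/def2-SVP in the gas phase turned out 0.1 kcal/mol too low, which counts as a hit.

Now the other kinds of energy for this same saddle point. Zero-point energy brings an 11.2 kcal/mol barrier above the separated molecules, in electronic energy with zero-point energy at ωB97M-V/def2-TZVP//B3LYP-D3(BJ)/def2-SVP in the gas phase. Enthalpy comes to a 10.7 kcal/mol barrier above the separated molecules, in enthalpy at ωB97M-V/def2-TZVP//B3LYP-D3(BJ)/def2-SVP in the gas phase. The number a chemist tends to look for next is a 23.5 kcal/mol barrier above the separated molecules, in free energy (harmonic, 1 atm) at ωB97M-V/def2-TZVP//B3LYP-D3(BJ)/def2-SVP in the gas phase. Handling the low modes after Grimme leaves a 23.7 kcal/mol barrier above the separated molecules, in free energy (low modes after Grimme, 1 atm) at ωB97M-V/def2-TZVP//B3LYP-D3(BJ)/def2-SVP in the gas phase.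

A standard state for dissolved species is the reference concentration at which each molecule's free energy is counted, a fixed amount per litre in place of a fixed gas pressure. On the molar footing the harmonic treatment comes to a 21.6 kcal/mol barrier above the separated molecules, in free energy (harmonic, 1 M) at ωB97M-V/def2-TZVP//B3LYP-D3(BJ)/def2-SVP in the gas phase. The Grimme treatment on that footing stands at a 21.8 kcal/mol barrier above the separated molecules, in free energy (low modes after Grimme, 1 M) at ωB97M-V/def2-TZVP//B3LYP-D3(BJ)/def2-SVP in the gas phase.

Now ask where the count begins. Here the climb is a 13.9 kcal/mol barrier above the complex of the two partners, in electronic energy at ωB97M-V/def2-TZVP//B3LYP-D3(BJ)/def2-SVP in the gas phase. The same start in free energy shows a 17.7 kcal/mol barrier above the complex of the two partners, in free energy (harmonic, 1 atm) at ωB97M-V/def2-TZVP//B3LYP-D3(BJ)/def2-SVP in the gas phase. The two zeros also differ at the smaller basis: counted from the complex of the two partners the barrier in electronic energy at B3LYP-D3(BJ)/def2-SVP in the gas phase is 4.9 kcal/mol higher than counted from the separated molecules. One caution: in a basis of this size each partner borrows the other's basis functions once the two are close, which lowers the complex and the transition state by a few kcal/mol against the separated molecules (basis-set superposition).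

That leaves where the step leads. The path ends with a reaction energy of -84.8 kcal/mol between the minima at the two ends of the path, in electronic energy at B3LYP-D3(BJ)/def2-SVP in the gas phase. The same two ends show a reaction energy of -89.3 kcal/mol between the minima at the two ends of the path, in electronic energy at ωB97M-V/def2-TZVP//B3LYP-D3(BJ)/def2-SVP in the gas phase. The two sides come to a reaction energy of -93.2 kcal/mol between the separate, relaxed molecules of the two sides, in electronic energy at ωB97M-V/def2-TZVP//B3LYP-D3(BJ)/def2-SVP in the gas phase. The blind forecast of -61.0 kcal/mol for the reaction energy in electronic energy between the separate, relaxed molecules of the two sides at ωB97M-V/def2-TZVP//B3LYP-D3(BJ)/def2-SVP in the gas phase turned out 32.2 kcal/mol too high.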